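Two bonds have to break in `O=[C:8]1[O:10][C@H:11]2[CH:9]=[CH:7][C@:5]1(Cl)[C:6](c1cccs1)=[CH:2]2>>O=[C:8]=[O:10].Cl[c:5]1[cH:7][cH:9][cH:11][cH:2][c:6]1-c1cccs1`: C5-C8 and C11-O10. The drawing marks none to form. The step drawn here, read from left to right, is a retro-Diels-Alder loss of carbon dioxide from the bicyclic adduct of a 2-pyrone and an alkyne.

As a synthetic chemist, I start with what the drawing gives me. The starting material holds a six-membered carbon ring, spanned by a lactone bridge. Going round that ring, one meets C5, C7, C9, C11, C2 and C6. C5 carries the chlorine and is bonded to the carbonyl carbon C8. C6 carries the thiophene ring and is double-bonded to C2, and C7 is double-bonded to C9. C11 holds a hydrogen and O10. C8 and O10 are neighbours in the bridge, and each of the two breaking bonds runs from one of them to a ring carbon.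

The products are carbon dioxide and a benzene ring that carries a chlorine and, on the next carbon, a thiophene ring. C8 and O10 end up in the carbon dioxide, where O10-C8 rises to a double bond. The chlorine stays on C5, the thiophene ring stays on C6, and C11 keeps its hydrogen. Anyone planning to make this ring by losing the bridge needs to know what the step costs.

For this molecule, the level is B3LYP-D3(BJ)/def2-SVP in the gas phase and the energies are given in electronic energy, unless something else is named; a barrier is counted from the minimum at the reactant end of the path. Likewise, bond orders are Wiberg bond orders in the IAO basis.

The two bonds to watch are C5-C8 and C11-O10. At 3% of the stretch of the path in which the bonds change the electronic energy at B3LYP-D3(BJ)/def2-SVP in the gas phase is 3.8 kcal/mol above the minimum at the reactant end of the path, with C5-C8 at 1.60 Å (bond order 0.84), C11-O10 at 1.59 Å (0.80).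

Where does the transition state lie? The transition state lies at 34% of the stretch of the path in which the bonds change.

What do C5-C8 and C11-O10 look like at that point? At 34% of the stretch of the path in which the bonds change the electronic energy at B3LYP-D3(BJ)/def2-SVP in the gas phase is 12.9 kcal/mol above the minimum at the reactant end of the path, with C5-C8 at 1.78 Å (bond order 0.62), C11-O10 at 1.90 Å (0.46).

How high is the barrier to losing the bridge? The calculation gives a 12.9 kcal/mol barrier in electronic energy above the minimum at the reactant end of the path at B3LYP-D3(BJ)/def2-SVP in the gas phase, and beside it stands a 17.9 kcal/mol barrier in electronic energy above the minimum at the reactant end of the path at ωB97M-V/def2-TZVP//B3LYP-D3(BJ)/def2-SVP in the gas phase.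

How much of the change in the two breaking bonds has been made at the transition state? The two breaking bonds have made 38% of their change in bond order at the transition state, on average: by that measure (under 40% early, over 60% late) it is early; where it lies on the way, in per cent of the stretch, is another measure. In this calculation, the path runs in one stage.

Now back to C5-C8 and C11-O10, the bonds that tie the bridge to the ring. At 95% of the stretch of the path in which the bonds change the electronic energy at B3LYP-D3(BJ)/def2-SVP in the gas phase is 25.2 kcal/mol below the minimum at the reactant end of the path, with C5-C8 at 2.37 Å (bond order 0.08), C11-O10 at 2.31 Å (0.03). At 95% of that stretch the path is not yet at its end: the energy there lies 31.5 kcal/mol above the minimum at the product end of the path. The whole step has a reaction energy in electronic energy between the minima at the two ends of the path at B3LYP-D3(BJ)/def2-SVP in the gas phase that comes to -56.7 kcal/mol.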